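In `Br[c:7]1[cH:8][cH:2][cH:6]o1`, C7 carries a bromine atom and the ring oxygen, and C6, at the other side of the same oxygen, carries a hydrogen. In `O=C1[CH:3]=[CH:5]C(=O)C(Br)=C1`, C5 and C3 each carry a hydrogen and each stands next to a carbonyl carbon; the bromine sits on the other carbon-carbon double bond of the ring. The step as drawn is `Br[c:7]1o[cH:6][cH:2][cH:8]1.O=C1C=C(Br)C(=O)[CH:5]=[CH:3]1>>O=C1C=C(Br)C(=O)[C@H:5]2[C@@:7]3(Br)O[C@H:6]([CH:2]=[CH:8]3)[C@@H:3]12`. As drawn, from left to right, this step is a Diels-Alder reaction. Two bonds form, C7-C5 and C6-C3. C5-C3 drops to a single bond, C8-C2 rises to a double bond, and C7-C8 and C2-C6 drop to single bonds. The ring oxygen stays bonded to C7 and C6 and becomes a bridge.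

The forecaster reasoned that the two carbonyl groups and the bromine would lower the unoccupied orbital of the six-membered ring and make C5-C3 a strong dienophile. The forecaster thought the five-membered ring a mediocre diene because it would have to give up its ring stabilisation. The forecaster expected a barrier below that of a plain furan with a simple alkene. The forecaster reasoned that two sigma bonds in place of two pi bonds should release energy, and that the lost ring stabilisation and the bridged framework should take part of it back.

The setting, unless another is named: electronic energy, ωB97M-V/def2-TZVP//B3LYP-D3(BJ)/def2-SVP, the gas phase, with a barrier measured from the separated molecules. The path computed for this step runs through the exo saddle point. The calculation places the saddle point at a 15.5 kcal/mol barrier above the separated molecules, in electronic energy at ωB97M-V/def2-TZVP//B3LYP-D3(BJ)/def2-SVP in the gas phase. On the height of the saddle point, the blind forecast of 16.0 kcal/mol for the barrier in electronic energy above the separated molecules at ωB97M-V/def2-TZVP//B3LYP-D3(BJ)/def2-SVP in the gas phase was 0.5 kcal/mol too high, which counts as a hit. Across levels, the barrier in electronic energy above the separated molecules in the gas phase, always with the saddle point and the minima on both sides as optimised at B3LYP-D3(BJ)/def2-SVP, comes to 11.9 kcal/mol at B3LYP-D3(BJ)/def2-SVP, 11.3 kcal/mol at B3LYP-D3(BJ)/6-31G(d), 16.5 kcal/mol at M06-2X/def2-TZVP, 11.2 kcal/mol at PBE0-D3(BJ)/def2-TZVP and 15.5 kcal/mol at ωB97M-V/def2-TZVP. With the functional unchanged, going from B3LYP-D3(BJ)/def2-SVP to B3LYP-D3(BJ)/6-31G(d)//B3LYP-D3(BJ)/def2-SVP, in electronic energy in the gas phase, moves the barrier, counted from the separated molecules, by 0.6 kcal/mol: the two values count as about the same. With functional and basis set both replaced, going from B3LYP-D3(BJ)/def2-SVP to PBE0-D3(BJ)/def2-TZVP//B3LYP-D3(BJ)/def2-SVP, in electronic energy in the gas phase, moves the barrier, counted from the separated molecules, by 0.7 kcal/mol: the two values count as about the same. In the remaining case, going from B3LYP-D3(BJ)/def2-SVP to M06-2X/def2-TZVP//B3LYP-D3(BJ)/def2-SVP, in electronic energy in the gas phase, raises the barrier, counted from the separated molecules, by 4.6 kcal/mol.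

The step has a -5.9 kcal/mol reaction energy between the minima at the two ends of the path, in electronic energy at ωB97M-V/def2-TZVP//B3LYP-D3(BJ)/def2-SVP in the gas phase. The path shows a 1.8 kcal/mol reaction energy between the minima at the two ends of the path, in electronic energy at B3LYP-D3(BJ)/def2-SVP in the gas phase. The two sides have a -13.0 kcal/mol reaction energy between the separate, relaxed molecules of the two sides, in electronic energy at ωB97M-V/def2-TZVP//B3LYP-D3(BJ)/def2-SVP in the gas phase. The blind forecast of -14.0 kcal/mol for the reaction energy in electronic energy between the separate, relaxed molecules of the two sides at ωB97M-V/def2-TZVP//B3LYP-D3(BJ)/def2-SVP in the gas phase was 1.0 kcal/mol too low, which counts as a hit.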